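Both reactants are built on a five-membered carbon ring. That ring holds a carbon-carbon double bond, with a methyl group on one of its alkene carbons and a carbonyl group on the other. The work to be done is also the same in both: one hydrogen moves from the methyl group to the carbonyl oxygen. For the cyclopropyl member the reaction as drawn is `C1C[C:1]([CH3:9])=[C:3]([C:7](C2CC2)=[O:5])C1>>C1C[C:1](=[CH2:9])/[C:3](=[C:7](/C2CC2)[OH:5])C1`, and the cyano member starts from `CC1=C(C(=O)C#N)CCC1` and goes the same way.

Reading the labels, H9-C9 breaks and H9-O5 forms. Around them the drawing shifts as well: C9-C1 rises to a double bond, C1-C3 drops to a single bond, C3-C7 rises to a double bond and C7-O5 drops to a single bond. The step ends in an enol with a new methylene end at C9.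

One thing differs, and that is the group on C7, a cyclopropyl ring in one member and a cyano group in the other. This group stands on neither of the two bonds that form or break. C7 is bonded directly to O5, the atom that takes up H9, and the path from C7 to C9 runs through C3 and C1.

What does swapping the cyclopropyl ring for the cyano group do to the barrier of the hydrogen shift? Does the change reach O5, right beside it, at the transition state? Does it reach C9 at the other end? And where does each reaction finish?

Unless something else is named, barriers are counted from the reactant at its lowest located minimum and given in electronic energy, in the gas phase, at ωB97M-V/def2-TZVP//B3LYP-D3(BJ)/def2-SVP. Across the pair, from the cyclopropyl member to the cyano member the barrier in electronic energy above the reactant at its lowest located minimum at ωB97M-V/def2-TZVP//B3LYP-D3(BJ)/def2-SVP in the gas phase goes down by 1.6 kcal/mol, from 32.5 kcal/mol to 30.9 kcal/mol.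

Now for the transition state of each member. Bond orders are Wiberg bond orders in the IAO basis and charges are IAO charges, at B3LYP-D3(BJ)/def2-SVP. The varied group stands beside O5, and the bond to ask about is H9-O5, then its partner H9-C9. How far has each one come? The calculation finds that H9-C9 and H9-O5 are about equally far along at the transition state of the cyclopropyl member. Turning to the other member, H9-C9 and H9-O5 are about equally far along at the transition state of the cyano member. Set side by side, the two members are about the same in the share of its change in bond order that H9-O5 has made, the share of its change in bond order that H9-C9 has made and the charge on H9, all at the transition state. As for the place of the saddle point on the path, the transition state is central in both members.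

The moving hydrogen runs between two atoms, and each of them carries charge at the saddle point. At the oxygen end, next to the varied group, the charge on O5 at the transition state of the cyclopropyl member, -0.45 e, is more negative than that at the transition state of the cyano member, -0.42 e. At the carbon end, the charge on C9 at the transition state of the cyclopropyl member, -0.47 e, is more negative than that at the transition state of the cyano member, -0.44 e.

Where does each reaction finish? The products are the enols `C=C1CCC/C1=C(/O)C1CC1` and `C=C1CCC/C1=C(/O)C#N`. For this pair of enols, the reaction energy in electronic energy between the reactant and the product, each at its lowest located minimum at ωB97M-V/def2-TZVP//B3LYP-D3(BJ)/def2-SVP in the gas phase for the cyano member, 9.3 kcal/mol, is lower than that for the cyclopropyl member, 14.7 kcal/mol.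

The two barriers also come out of the method that produced the geometries, and there the barrier in electronic energy above the reactant at its lowest located minimum at B3LYP-D3(BJ)/def2-SVP in the gas phase for the cyclopropyl member, 29.6 kcal/mol, is higher than that for the cyano member, 28.1 kcal/mol.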